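Exam question: which bonds have to be made and broken in `C/[N+:8]([CH2-:7])=[CH:2]/C#N.C[CH:9]=[CH2:5]>>C[N:8]1[CH2:7][CH2:5][C@H:9](C)[C@H:2]1C#N`?

As drawn, from left to right, this step is a 1,3-dipolar cycloaddition of an azomethine ylide to an alkene.

C2-C9 and C7-C5 have to be made, and each new bond joins an end of the ylide to an end of the alkene. C9-C5, a double bond in the alkene, drops to a single bond. N8 and C2, joined by a double bond in the ylide, are joined by a single bond in the product. The left side holds two molecules. In the ylide, the chain runs from C7 through N8 to C2. N8 carries the formal positive charge and a methyl group, C7 is a methylene end with the formal negative charge, and C2 bears the cyano group and one hydrogen. In the alkene, C9 bears a methyl group and C5 is a methylene end. The right side holds one neutral molecule, a five-membered ring of N8, C7, C5, C9 and C2. The new bond C2-C9 puts the cyano group and the methyl group on neighbouring ring atoms, and both C2 and C9 are stereocentres as drawn.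

Energies, geometries and harmonic frequencies alike come from B3LYP-D3(BJ)/def2-SVP, gas phase; throughout this class two molecules become one; for both reaction energies the reactant side's energy is taken off the product side's: a difference between the separate, relaxed molecules of the two sides. For this step the calculation gives a reaction energy of -57.6 kcal/mol in electronic energy and of -51.9 kcal/mol with zero-point energy: its correction is +5.7 kcal/mol. Every vibration keeps some energy even at absolute zero, its zero-point energy; where two molecules join, part of their translation and rotation turns into new vibrations, which add to the product side's zero-point energy. For the 22,029 computed steps of whatever class in which two molecules become one, the largest with 28 non-hydrogen atoms, the corrections centre on a median of +4.5 kcal/mol, with four in five between +3.4 kcal/mol and +5.6 kcal/mol; where no class is known, add 4.5 kcal/mol to the electronic reaction energy and keep a margin of 1.1 kcal/mol. That count is mostly of cycloadditions, though, and a whole class of any kind can lie outside its margin. The 449 steps counted for this class have their median correction at +5.2 kcal/mol, and four in five of the corrections lie between +4.6 kcal/mol and +6.3 kcal/mol; the step told here stands inside that range. With the class known, add 5.2 kcal/mol to a further step's electronic reaction energy to get the one with zero-point energy, with a margin of 1.1 kcal/mol (how far that range reaches from its median); both margins are on the correction between the two kinds of energy, neither on the level's own error. For this step the count of molecules alone leads to -53.1 kcal/mol, the calculation to -51.9 kcal/mol: a gap of 1.2 kcal/mol, outside the count's margin of 1.1 kcal/mol. The class's rule yields -57.6 kcal/mol plus 5.2 kcal/mol, that is -52.4 kcal/mol, and leaves 0.5 kcal/mol to the computed -51.9 kcal/mol: inside the class's margin of 1.1 kcal/mol; here the class's rule comes nearer.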